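`[Pd+:2](<-[P:5](C)(C)c1ccccc1)(<-[OH:1][B-:3]([c:6]1ccc(cc1)F)(O)O)[c:4]1c(C(N2CCCC3(OCCCO3)C2)=O)nn2c1cc(C1CC1)cc2C(F)(F)F`

Next to the metal sit a fused pyrazolopyridine bonded through C4 and a borate bonded through its hydroxyl O1. Here is the step on our board: `[Pd+:2](<-[P:5](C)(C)c1ccccc1)(<-[OH:1][B-:3]([c:6]1ccc(cc1)F)(O)O)[c:4]1c(C(N2CCCC3(OCCCO3)C2)=O)nn2c1cc(C1CC1)cc2C(F)(F)F>>[Pd:2]([c:4]1c2cc(C3CC3)cc(n2nc1C(=O)N1CCCC2(OCCCO2)C1)C(F)(F)F)(<-[P:5](C)(C)c1ccccc1)(<-[OH:1][B:3](O)O)[c:6]1ccc(F)cc1`. The drawing shows a transmetalation from a bound boronate. Pd2 carries dimethylphenylphosphine through P5. Behind both energies and geometries stands OrbMol v2 (a neural network potential). On the fused ring we also see a cyclopropyl group, a trifluoromethyl group and an amide, whose nitrogen belongs to a piperidine ring with a spiro ketal. B3 holds O1, further hydroxyl groups and a fluorophenyl ring through C6. Pd2-C6 forms and C6-B3 breaks. C6 already touches Pd2 at the start, though the drawing shows no bond between the two. Together with C6, the atoms Pd2, O1 and B3 outline a ring on our board. Only this step of the coupling was computed, starting from the bound boronate. At the end of the drawn step, boron holds only its oxygens, with O1 still giving its electrons to the metal.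

The forecaster, seeing only the drawing, began from a cationic square-planar palladium with the borate already tethered through O1 and its ipso carbon leaning on the metal, and reasoned that little reorganisation was needed, as no ligand had to leave. It judged the aryl group weakly held by boron and the cationic metal a strong acceptor, and it gave the fluorine little weight. From this it looked for a low barrier, with C6 shifting from boron to palladium through the ring of Pd2, O1, B3 and C6. At the transition state it pictured C6 bridging both centres, its ring standing upright to the coordination plane, with the forming bond already near bonded and the breaking bond only stretched, which made the saddle point fairly early. For the product it counted the end of the internal charge separation and the neutral boric acid as strong gains. Against these it set the weak dative contact of O1 opposite the strongly donating C4 and the cost of placing the aryl groups cis, and it settled on moderate exothermicity.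

The potential approximates ωB97M-V with def2-TZVPD. We walk along the path with our chalk, keeping our eyes on the travelling carbon. What does the forming bond do? Pd2-C6 moves from 2.30 Å through 2.16 Å at the top of the barrier to 2.03 Å, and the guess of 2.21 Å for the forming bond at the transition state turned out 0.05 Å too long. Now we turn to the other edge of our ring: in the starting form C6-B3 is 1.66 Å, at the top of the barrier 1.97 Å, and the forecast of 1.90 Å for the breaking bond at the transition state proved 0.07 Å too short. Next we sketch the frame: around Pd2, C6 faces P5 and O1 faces C4 at the top of the barrier. The angle C4-Pd2-C6 is 103° in the starting form, 92° at the top of the barrier and 87° in the final form. At the top of the barrier Pd2-P5 is 2.28 Å; it is 2.23 Å in the starting form and 2.37 Å in the final form. At the top of the barrier Pd2-C4 measures 1.97 Å; it is 1.97 Å in the starting form and 1.96 Å in the final form. Then we write down the oxygen bridge. Pd2-O1 moves from 2.10 Å in the starting form to 2.13 Å at the top of the barrier. In the starting form B3-O1 is 1.61 Å, at the top of the barrier 1.50 Å, in the final form 1.41 Å. With the geometry on the board, we move to the energies. Energies are gas-phase electronic energy, counted from the first minimum. We find a saddle point 7.5 kcal/mol above the start. The barrier comes from one starting conformer. The forecast of 8.0 kcal/mol for the barrier lay 0.5 kcal/mol too high. The step ends 10.3 kcal/mol below its start, and we write 17.8 kcal/mol for the reverse step beside it. On end minus start the forecaster gave -15.0 kcal/mol, which is 4.7 kcal/mol too low.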